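What do we mean by "the barrier" of this step, when several numbers can be quoted for one saddle point?

Let us start from the drawing: `CC(=O)[N:3]=[S@@:7](C(C)(C)C)[CH2:8][CH:9]=[CH2:4]>>CC(=O)[N:3]([CH2:4][CH:9]=[CH2:8])[S:7]C(C)(C)C`. On the left, N3 carries the acetyl group and a double bond to S7. S7 also carries the tert-butyl group and the allyl chain, bound through C8. C9 stands next to C8, and C4 is the terminal methylene at the far end of the chain, double-bonded to C9. On the right, N3 carries the acetyl group, S7 and the chain, now bound through C4, while S7 keeps the tert-butyl group. So C4-N3 forms and C8-S7 breaks; C9-C8 rises to a double bond, and C4-C9 and N3-S7 drop to single bonds. The step drawn here, read from left to right, is a [2,3] rearrangement of an allyl sulfilimine to an N-allyl sulfenamide.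

From these structures the forecaster reasoned that N3 would be nucleophilic and that the allylic bond C8-S7 would be weak. It reasoned that the acetyl group should make N3 somewhat less nucleophilic and raise the barrier. It thought the unsubstituted C4 should add no penalty at the forming bond. The forecaster argued that the step should be clearly downhill because the carbon-sulfur bond lost should be weaker than the carbon-nitrogen bond gained. It judged that the product should also gain from conjugation of N3 with the acetyl carbonyl.

Now to the numbers, and first the convention: the level is ωB97M-V/def2-TZVP//B3LYP-D3(BJ)/def2-SVP in the gas phase and the energies are given in electronic energy, unless something else is named; a barrier is counted from the reactant at its lowest located minimum. For the saddle point of this step, the calculation finds a barrier in electronic energy above the reactant at its lowest located minimum at ωB97M-V/def2-TZVP//B3LYP-D3(BJ)/def2-SVP in the gas phase that comes to 23.6 kcal/mol. The blind forecast of 22.0 kcal/mol for the barrier in electronic energy above the reactant at its lowest located minimum at ωB97M-V/def2-TZVP//B3LYP-D3(BJ)/def2-SVP in the gas phase lies 1.6 kcal/mol under the calculated value and counts as a hit.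

That is only the first of the kinds of energy we can quote. The next rung of the ladder is a barrier in electronic energy with zero-point energy above the reactant at its lowest located minimum at ωB97M-V/def2-TZVP//B3LYP-D3(BJ)/def2-SVP in the gas phase that comes to 22.8 kcal/mol. After it stands a barrier in enthalpy above the reactant at its lowest located minimum at ωB97M-V/def2-TZVP//B3LYP-D3(BJ)/def2-SVP in the gas phase that comes to 22.4 kcal/mol.

The free energy of activation is the difference in Gibbs free energy between the saddle point and the reactant, the quantity that enters the rate of the step. The calculation has a barrier in free energy (harmonic, 1 atm) above the reactant at its lowest located minimum at ωB97M-V/def2-TZVP//B3LYP-D3(BJ)/def2-SVP in the gas phase that comes to 23.6 kcal/mol. Treating the low modes in another way gives a barrier in free energy (low modes after Grimme, 1 atm) above the reactant at its lowest located minimum at ωB97M-V/def2-TZVP//B3LYP-D3(BJ)/def2-SVP in the gas phase that comes to 23.3 kcal/mol. Now change the standard state, and the harmonic treatment gives a barrier in free energy (harmonic, 1 M) above the reactant at its lowest located minimum at ωB97M-V/def2-TZVP//B3LYP-D3(BJ)/def2-SVP in the gas phase that comes to 23.6 kcal/mol. Its counterpart for the low modes is a barrier in free energy (low modes after Grimme, 1 M) above the reactant at its lowest located minimum at ωB97M-V/def2-TZVP//B3LYP-D3(BJ)/def2-SVP in the gas phase that comes to 23.3 kcal/mol.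

Next, keep the geometries and exchange the method: the barrier in electronic energy above the reactant at its lowest located minimum in the gas phase, always with the saddle point and the minima on both sides as optimised at B3LYP-D3(BJ)/def2-SVP, comes to 13.3 kcal/mol at B3LYP-D3(BJ)/def2-SVP, 19.4 kcal/mol at M06-2X/6-311+G(d,p), 20.9 kcal/mol at ωB97X-D/6-311+G(d,p), 23.9 kcal/mol at ωB97X-D/def2-TZVP and 23.6 kcal/mol at ωB97M-V/def2-TZVP. Taking the methods one at a time, set against B3LYP-D3(BJ)/def2-SVP, M06-2X/6-311+G(d,p)//B3LYP-D3(BJ)/def2-SVP raises the barrier, counted from the reactant at its lowest located minimum, by 6.1 kcal/mol, both in electronic energy in the gas phase. Likewise, set against B3LYP-D3(BJ)/def2-SVP, ωB97X-D/6-311+G(d,p)//B3LYP-D3(BJ)/def2-SVP raises the barrier, counted from the reactant at its lowest located minimum, by 7.6 kcal/mol, both in electronic energy in the gas phase. Finally, set against B3LYP-D3(BJ)/def2-SVP, ωB97X-D/def2-TZVP//B3LYP-D3(BJ)/def2-SVP raises the barrier, counted from the reactant at its lowest located minimum, by 10.6 kcal/mol, both in electronic energy in the gas phase.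

Solvent comes last. Going from the gas phase to a conductor-like polarizable continuum model of acetonitrile at B3LYP-D3(BJ)/def2-SVP, in electronic energy, raises the barrier, counted from the reactant at its lowest located minimum, by 1.4 kcal/mol. Alongside that, going from the gas phase to the SMD (solvation model based on density) continuum model of acetonitrile at B3LYP-D3(BJ)/def2-SVP, in electronic energy, moves the barrier, counted from the reactant at its lowest located minimum, by 1.0 kcal/mol, which counts as about the same. The second solvent comes next: going from the gas phase to a conductor-like polarizable continuum model of toluene at B3LYP-D3(BJ)/def2-SVP, in electronic energy, moves the barrier, counted from the reactant at its lowest located minimum, by 0.8 kcal/mol, which counts as about the same. Its other model closes the comparison: going from the gas phase to the SMD (solvation model based on density) continuum model of toluene at B3LYP-D3(BJ)/def2-SVP, in electronic energy, moves the barrier, counted from the reactant at its lowest located minimum, by 0.2 kcal/mol, which counts as about the same.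

Where does the step lead? The path ends with a reaction energy of -18.0 kcal/mol in electronic energy between the minima at the two ends of the path at ωB97M-V/def2-TZVP//B3LYP-D3(BJ)/def2-SVP in the gas phase. The same path also has a reaction energy of -24.2 kcal/mol in electronic energy between the minima at the two ends of the path at B3LYP-D3(BJ)/def2-SVP in the gas phase. The step also has a reaction energy of -21.7 kcal/mol in electronic energy between the separate, relaxed molecules of the two sides at ωB97M-V/def2-TZVP//B3LYP-D3(BJ)/def2-SVP in the gas phase. The blind forecast of -15.0 kcal/mol for the reaction energy in electronic energy between the separate, relaxed molecules of the two sides at ωB97M-V/def2-TZVP//B3LYP-D3(BJ)/def2-SVP in the gas phase lies 6.7 kcal/mol over the calculated value.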